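In `[H]/[N:6]=[C:3](\C)[CH:5]=[C:4]=C(C)C>>CC(C)=[C:4]1[NH:6][C:3](C)=[CH:5]1`, N6-C4 has to be made and no bond has to be broken outright. What is called its class here: steps of two public data sets, computed anew, whose bonds form, break and change in order between the same elements and in the same pattern as this one's.

What are you looking at on the left? The reactant is one open chain, an imine joined to an allene. N6 carries one hydrogen and is double-bonded to C3. C3 bears a methyl group and is joined by a single bond to C5. C5 carries one hydrogen and is double-bonded to C4, the central carbon of the allene. C4 is double-bonded in turn to an unlabelled carbon that bears two methyl groups. Walk along the chain from N6 and you pass C3 and C5 on your way to C4, so N6 and C4 are its two ends.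

What has to happen to these atoms? The new bond N6-C4 joins the two ends of the chain. C3-N6 drops to a single bond, C3-C5 rises to a double bond, and C5-C4 drops to a single bond. At the saddle point, the reacting atoms form a ring of four atoms.

Does any hydrogen move? No: the hydrogen on N6 stays there, and so does the one on C5. And what is new in the product? A ring runs through N6, C3, C5 and C4. N6 now has single bonds to C3 and C4 and still bears its hydrogen, and C4 bears, outside the ring, its double bond to the carbon with the two methyl groups.

Counted from the minimum at the reactant end of the path: electronic energies, gas phase, geometries from B3LYP-D3(BJ)/def2-SVP throughout. This step's barrier reads 37.0 kcal/mol at M06-2X/def2-TZVP and 35.9 kcal/mol at ωB97M-V/def2-TZVP, a move by -1.1 kcal/mol. Among the 261 steps of its class computed alike the median move is -1.6 kcal/mol; between -2.2 kcal/mol and -1.2 kcal/mol lie eight of ten: this step lies over the upper end of that span. The barrier at M06-2X/def2-TZVP with the class's median added came within 0.6 kcal/mol of the barrier at ωB97M-V/def2-TZVP in eight of ten or more of these steps: allow for as much on a next step of the class. For this step the sum is 35.4 kcal/mol and the barrier at ωB97M-V/def2-TZVP 35.9 kcal/mol: 0.5 kcal/mol apart, within the allowance; that allowance is the span's longer side: a step can lie beyond the nearer end of the span and within the allowance; taken as it is, the barrier at M06-2X/def2-TZVP misses that at ωB97M-V/def2-TZVP by 1.1 kcal/mol; this step is one of the 261 steps counted.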